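At the reactant end of the path stand the sulfine `C/[C:7](C1OCCO1)=[S+:5]\[O-:6]` and the alkene `COC(=O)[CH:2]=[CH2:4]`, and the product as drawn is `COC(=O)[C@H:2]1[O:6][S:5][C@:7](C)(C2OCCO2)[CH2:4]1`. In the sulfine, C7 carries a methyl group and a dioxolane ring and is doubly bonded to S5, which bears the positive formal charge; O6, bonded to S5, bears the negative one. In the alkene, C4 is the methylene end of the double bond and C2 carries the ester group. As drawn, from left to right, this step is a 1,3-dipolar cycloaddition of a sulfine (a thiocarbonyl oxide) to an alkene.

As drawn, two bonds form, C7-C4 and O6-C2, and they close a five-membered ring of C2, O6, S5, C7 and C4. C7-S5 drops to a single bond, and C4-C2 drops to a single bond. S5 sits between C7 and O6 in the new ring, joined to each by a single bond as drawn. In the product, C7 still carries the methyl group and the dioxolane ring, C2 still carries the ester group, and both carbons are stereocentres.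

The path discussed in this case runs through an exo, s-cis transition state, in which the reacting atoms form a ring of five atoms. Exo means that the reference group, methoxycarbonyl, points to the side away from the dipole's middle atom; s-cis means that the non-reacting carbonyl group on C2 has its oxygen on the same side of its bond to C2 as the double bond C4-C2. The path runs in one stage.

Energies are given in electronic energy at B3LYP-D3(BJ)/def2-SVP in the gas phase, unless something else is named, and a barrier is counted from the complex of the two partners. Bond orders are Wiberg bond orders in the IAO basis and charges are IAO charges.

The pairs to watch along the path are C7 with C4 and O6 with C2. 25% into the stretch of the path in which the bonds change, the electronic energy at B3LYP-D3(BJ)/def2-SVP in the gas phase stands at 16.7 kcal/mol above the complex of the two partners; C7-C4 is 2.38 Å long (bond order 0.18), O6-C2 is 2.48 Å long (0.12).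

Where does the transition state lie? The transition state lies at 46% of the stretch of the path in which the bonds change. How far have the bond changes come there? Judged by how far the bond changes have come, the transition state is early. How high is the barrier? The calculation gives a barrier in electronic energy above the complex of the two partners at B3LYP-D3(BJ)/def2-SVP in the gas phase that comes to 20.2 kcal/mol; beside it stands a barrier in electronic energy above the complex of the two partners at ωB97M-V/def2-TZVP//B3LYP-D3(BJ)/def2-SVP in the gas phase that comes to 28.0 kcal/mol.

Beyond the transition state, the bonds to read are C7-C4 and O6-C2. 76% into the stretch of the path in which the bonds change, the electronic energy at B3LYP-D3(BJ)/def2-SVP in the gas phase stands at 6.2 kcal/mol above the complex of the two partners; C7-C4 is 1.70 Å long (bond order 0.87), O6-C2 is 1.98 Å long (0.63). At 76% of that stretch the path is not yet at its end: the energy there lies 31.7 kcal/mol above the minimum at the product end of the path. The step comes out with a -25.5 kcal/mol reaction energy in electronic energy between the minima at the two ends of the path at B3LYP-D3(BJ)/def2-SVP in the gas phase. Oxidised sulfur needs a larger basis than def2-SVP. With the geometries unchanged, a better level, ωB97M-V/def2-TZVP, gives this step a reaction energy of -22.6 kcal/mol.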